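Take the azide `C[N:1]=[N+:9]=[N-:6]` and replace the methyl group on N1 with a 2-chlorophenyl group, which gives `[N-:6]=[N+:9]=[N:1]c1ccccc1Cl`. That is the one change. The chlorine sits on the ring carbon next to the one bonded to N1. The alkene `C=C(C)C` stays the same in both reactions. The atom labels come from `Clc1ccccc1[N:1]=[N+:9]=[N-:6].C[C:3](C)=[CH2:5]>>C[C:3]1(C)[N:6]=[N:9][N:1](c2ccccc2Cl)[CH2:5]1`, and the methyl reaction `C[N:1]=[N+:9]=[N-:6].C[C:3](C)=[CH2:5]>>C[N:1]1[N:9]=[N:6][C:3](C)(C)[CH2:5]1` uses the same ones.

Now read the structures. N1-C5 forms at the methylene end of the alkene. N6-C3 forms at the other end of the azide chain, on the carbon with two methyl groups. The product ring has five atoms: N1, N9, N6, C3 and C5. The swapped group therefore stands directly on an atom that gets a new bond, and N6 is two bonds away from that atom along the chain.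

That leaves some plain questions. What does the swap do to the barrier? What happens at N1-C5, right beside the group? What happens at N6-C3, at the other end of the chain?

Take the barrier to begin with. Here, what follows is electronic energy at ωB97M-V/def2-TZVP on geometries from B3LYP-D3(BJ)/def2-SVP in the gas phase wherever nothing else is named, with each barrier counted from the separated molecules. From the methyl member to the 2-chlorophenyl member the barrier in electronic energy above the separated molecules at ωB97M-V/def2-TZVP//B3LYP-D3(BJ)/def2-SVP in the gas phase goes down by 2.7 kcal/mol, from 21.9 kcal/mol to 19.2 kcal/mol.

Next come the transition states, each with the reacting atoms in a ring of five atoms. For the progress of the bonds, by bond order is meant the Wiberg bond order in the IAO basis, at B3LYP-D3(BJ)/def2-SVP. Setting the two side by side, starting from the bond at N1, the two members are about the same in the N1-C5 distance, the share of its change in bond order that N1-C5 has made and the share of its change in bond order that N6-C3 has made, all at the transition state.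

The N6-C3 distance is the next thing to check. N6-C3 at the transition state of the 2-chlorophenyl member, 2.13 Å, is shorter than that bond at the transition state of the methyl member, 2.18 Å.

Each member can also be read alone, with its two new bonds set against each other. N1-C5 at the transition state of the methyl member, 2.16 Å, and N6-C3, 2.18 Å, are about the same. In the other member, N1-C5 at the transition state of the 2-chlorophenyl member, 2.16 Å, and N6-C3, 2.13 Å, are about the same.

As for the place of the saddle point on the path, the transition state is early in both members.

Where does the step end? The reaction energy in electronic energy between the separate, relaxed molecules of the two sides at ωB97M-V/def2-TZVP//B3LYP-D3(BJ)/def2-SVP in the gas phase for the methyl member, -32.4 kcal/mol, is higher than that for the 2-chlorophenyl member, -33.6 kcal/mol.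

The energies from the geometry optimisation give one more look at the same pair: the barrier in electronic energy above the separated molecules at B3LYP-D3(BJ)/def2-SVP in the gas phase for the methyl member, 15.7 kcal/mol, is higher than that for the 2-chlorophenyl member, 13.9 kcal/mol.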